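The structures in `C[C:6](=[O:3])[CH:9]=[C:8]=[O:10].c1csc([C:1]#[CH:5])c1>>C[c:6]1[o:3][cH:5][c:1](-c2cccs2)[c:8](=[O:10])[cH:9]1` put a methyl group on the carbonyl carbon C6, whose oxygen O3 is a reacting atom. The methine carbon C9 links C6 to the ketene carbon C8, which carries O10 and is the second reacting atom of this partner. In the alkyne, C1 bears the thiophene ring and C5 bears a hydrogen. Two bonds form, O3-C5 and C8-C1. The product holds a six-membered ring made of O3, C6, C9, C8, C1 and C5. In that ring, O3-C6 and C9-C8 drop to single bonds, C1-C5 drops from a triple to a double bond, and C6-C9 rises to a double bond. As drawn, from left to right, this step is a [4+2] cycloaddition of an alpha-oxoketene with an alkyne to a 4H-pyran-4-one.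

How high is the saddle point on the way to this ring? Does its height stay the same when the kind of energy changes? And from which zero is it counted? Unless something else is named, an energy here is an electronic energy at ωB97M-V/def2-TZVP on geometries from B3LYP-D3(BJ)/def2-SVP in the gas phase, and a barrier is counted from the separated molecules. For this step the calculation gives a barrier in electronic energy above the separated molecules at ωB97M-V/def2-TZVP//B3LYP-D3(BJ)/def2-SVP in the gas phase that comes to 25.9 kcal/mol.

The vibrational terms come in one at a time. Next in line stands a barrier in electronic energy with zero-point energy above the separated molecules at ωB97M-V/def2-TZVP//B3LYP-D3(BJ)/def2-SVP in the gas phase that comes to 26.8 kcal/mol. Then comes a barrier in enthalpy above the separated molecules at ωB97M-V/def2-TZVP//B3LYP-D3(BJ)/def2-SVP in the gas phase that comes to 26.5 kcal/mol. The saddle point also has a barrier in free energy (harmonic, 1 atm) above the separated molecules at ωB97M-V/def2-TZVP//B3LYP-D3(BJ)/def2-SVP in the gas phase that comes to 38.7 kcal/mol. The treatment of low modes after Grimme gives each vibration an entropy between that of a harmonic oscillator and that of a free rotor, closer to the rotor the softer the vibration, while zero-point energy and enthalpy stay harmonic. This treatment yields a barrier in free energy (low modes after Grimme, 1 atm) above the separated molecules at ωB97M-V/def2-TZVP//B3LYP-D3(BJ)/def2-SVP in the gas phase that comes to 40.2 kcal/mol. A change of standard state gives two values beside these, a barrier in free energy (harmonic, 1 M) above the separated molecules at ωB97M-V/def2-TZVP//B3LYP-D3(BJ)/def2-SVP in the gas phase that comes to 36.8 kcal/mol and a barrier in free energy (low modes after Grimme, 1 M) above the separated molecules at ωB97M-V/def2-TZVP//B3LYP-D3(BJ)/def2-SVP in the gas phase that comes to 38.3 kcal/mol.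

All of these counts start from the separated molecules. The two partners also form a complex, and the count can start there instead. From that zero the saddle point stands at a barrier in electronic energy above the complex of the two partners at ωB97M-V/def2-TZVP//B3LYP-D3(BJ)/def2-SVP in the gas phase that comes to 30.2 kcal/mol. The same zero gives a barrier in free energy (low modes after Grimme, 1 M) above the complex of the two partners at ωB97M-V/def2-TZVP//B3LYP-D3(BJ)/def2-SVP in the gas phase that comes to 32.2 kcal/mol. Counted from the complex of the two partners the barrier in electronic energy at B3LYP-D3(BJ)/def2-SVP in the gas phase is 6.2 kcal/mol higher than counted from the separated molecules. Keep basis-set superposition in mind: with a double-zeta basis, partners that sit close use each other's basis functions, so the complex and the saddle point both come out a few kcal/mol too low relative to the separated molecules.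

What remains is where the path leads. The step shows a reaction energy of -56.9 kcal/mol in electronic energy between the minima at the two ends of the path at B3LYP-D3(BJ)/def2-SVP in the gas phase. The path shows a reaction energy of -51.7 kcal/mol in electronic energy between the minima at the two ends of the path at ωB97M-V/def2-TZVP//B3LYP-D3(BJ)/def2-SVP in the gas phase.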